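`[CH3:7][OH:3].CC(C)C[C:6](C(F)(F)F)=[O:5]>>[CH2:7]=[O:3].CC(C)C[C@@H:6](C(F)(F)F)[OH:5]`

`[CH3:7][OH:3].FC(F)(F)[C:6](C1OCCO1)=[O:5]>>[CH2:7]=[O:3].FC(F)(F)[C@H:6](C1OCCO1)[OH:5]`

Taken from left to right as drawn, the one reaction is an uncatalysed transfer of two hydrogens from an alcohol to a carbonyl group and so is the other.

The single change between the two structures is the group on C6: isobutyl in the isobutyl member, 1,3-dioxolan-2-yl in the 1,3-dioxolan-2-yl member. The left-hand side of each member holds methanol and a trifluoromethyl ketone, whose carbonyl carbon is C6 and whose carbonyl oxygen is O5. The right-hand side holds formaldehyde and a secondary alcohol bearing a trifluoromethyl group, in which C6 carries the former H7 and O5 carries the former H3. In both members the right-hand side has two bonds that the left-hand side has not, H7-C6 and H3-O5, and two bonds are gone, H7-C7 and O3-H3. C7-O3 rises to a double bond, and C6-O5 drops to a single bond. The varied group stands directly on C6, one of the atoms whose bonds change, on each side of each reaction. In the isobutyl member the atom bonded to C6 is a methylene carbon, joined to a branching carbon with two methyl groups. In the 1,3-dioxolan-2-yl member the atom bonded to C6 is a carbon of a five-membered ring, and it bears both ring oxygens, which a two-carbon bridge links.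

Only the kind of energy changes; level and medium stay B3LYP-D3(BJ)/def2-SVP and the gas phase; either member's reaction energy is a difference between the separate, relaxed molecules of the two sides: right-hand side less left-hand side; reaction energies are ranked with their signs, the more negative being the lower, and not ranked at 1.0 kcal/mol or less apart; the four numbers rest on the structures optimised at B3LYP-D3(BJ)/def2-SVP, on which the harmonic frequencies are computed at the same level; each free energy is that of ideal gases at 1 atm and 298.15 K. The isobutyl member has a reaction energy of 0.4 kcal/mol in electronic energy, the 1,3-dioxolan-2-yl member one of -7.0 kcal/mol: the 1,3-dioxolan-2-yl member is lower in reaction energy by 7.4 kcal/mol. The reaction energies in free energy are 1.6 kcal/mol (the isobutyl member) and -5.2 kcal/mol (the 1,3-dioxolan-2-yl member): a difference of 6.8 kcal/mol, and the 1,3-dioxolan-2-yl member lies lower. Run the 1,3-dioxolan-2-yl member's reaction forwards and the isobutyl member's backwards, on paper: the energy of that exchange is the 1,3-dioxolan-2-yl member's reaction energy less the isobutyl member's. The isobutyl member's reaction energy shifts by +1.2 kcal/mol between electronic energy and free energy; the 1,3-dioxolan-2-yl member's shifts by +1.8 kcal/mol: the difference goes from -7.4 kcal/mol to -6.8 kcal/mol, a change of 0.6 kcal/mol. From 215 reactions of this class 242 pairs were formed and counted: a reaction energy shifts by 0.9 kcal/mol in the median, a difference by 0.4 kcal/mol (sizes only); eight in ten differences change by 0.9 kcal/mol at most; of 153 pairs with a lower member in electronic energy, that member is still the lower in free energy in 142, the other one in none, and the call is too close in 11; this pair was itself counted. For a pair of the class that was not counted, the difference in electronic energy serves as the estimate in free energy, to within 0.9 kcal/mol eight times out of ten; in 142 of the 153 ranked pairs the lower member stays the same; for a single reaction energy the median shift is 0.9 kcal/mol, two times the difference's 0.4 kcal/mol or more; the counts compare one setting with the other and give no verdict on the harmonic treatment. For this pair the rule is off by 0.6 kcal/mol, a miss within the 0.9 kcal/mol that covers eight pairs in ten; the ranking is the same both times: the 1,3-dioxolan-2-yl member lies lower in electronic energy and in free energy.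

How often such an estimate holds was counted on some computed cases of the class; for further cases it may hold less often.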